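What did the forecaster have to work with? It saw the two drawn structures, the reactant `C[CH:6]1C[CH:9]1[CH:1](N)[CH:4]=O` and the product `C[C@@H:6](C/[CH:9]=[CH:1]/N)[CH:4]=O`, together with the list of bonds that change. It saw no energy, no length and no bond order from any calculation.

What do the structures alone say? In the reactant C6 and C9 are two of the three carbons of a cyclopropane ring. C6 carries a methyl group, and C9 carries C1. C1 bears the amino group and the formyl carbon C4. In the product the ring is open and the formyl carbon sits on C6. C6-C4 forms, C9-C6 breaks and C1-C4 breaks. C9-C1 rises to a double bond. The four reacting atoms make a ring of four at the saddle point.

How high did the forecaster think the barrier would be? The forecaster reasoned that a four-centre array with a migrating carbon overlaps poorly. It reasoned that the formyl carbon would have to detach in part from C1 before it could bond in part to C6. The amino group was expected to feed electron density toward C1, and the formyl group was expected to take up the partner density. The forecaster judged such a migrating fragment a poor carrier of negative charge, which should keep the barrier high.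

Where did it place the transition state? The forecaster thought that opening the ring and making a conjugated enamine would release energy. That pull was expected to take something off the barrier and to make the transition state central.

What lengths did it foresee? The ring bond C9-C6 was expected to be stretched but not gone. The new bond C6-C4 was expected to be the longer of the two, since the forecaster assumed that bond making in such shifts stays behind bond cleavage.

What does the geometry of the saddle point look like? The calculation gives lengths of 2.00 Å for C6-C4 and 1.99 Å for C9-C6 and 1.74 Å for C1-C4 at the transition state.

How far has each bond changed there? On the meaning of the terms: the charges are IAO charges and the bond orders are of Wiberg's kind, in the IAO basis, at B3LYP-D3(BJ)/def2-SVP on the data set's geometries. On the three bonds one by one: C6-C4 has made 54% of its change in bond order at the transition state, C9-C6 has made 70% of its change in bond order, and C1-C4 has made 31% of its change in bond order. By this measure, the guess that the formyl carbon's detachment from C1 would run ahead of its bonding to C6 did not hold. As an average, on average the three forming and breaking bonds stand at 52% of their change in bond order. The calculation also gives a C9-C1 bond order of 1.15.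

How is the charge spread over the migrating carbon and its new partner? The calculation gives C4 with a charge of 0.18 e and C6 with a charge of -0.16 e.

What are the energies? On the convention: what follows is electronic energy at B3LYP-D3/TZVP in the gas phase wherever nothing else is named, with each barrier counted from the reactant as the data set optimised it on its own. Bond orders and charges are ours, at B3LYP-D3(BJ)/def2-SVP on the geometries of the RGD1 data set; the energies are that set's own, at B3LYP-D3/TZVP; the set assigned the saddle point to this reaction with a trained classifier, and it reports no path followed from it at a DFT level. The calculation gives a barrier in electronic energy at B3LYP-D3/TZVP in the gas phase (above the reactant as the data set optimised it on its own) that comes to 61.5 kcal/mol. For the step as a whole it gives a -17.0 kcal/mol reaction energy in electronic energy at B3LYP-D3/TZVP in the gas phase (between the molecules of the two sides, each as the data set optimised it on its own). The way back has a reverse barrier of 78.5 kcal/mol in electronic energy at B3LYP-D3/TZVP in the gas phase (above the product as the data set optimised it on its own).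

What became of each item? On the barrier: the blind forecast of 44.0 kcal/mol for the barrier in electronic energy at B3LYP-D3/TZVP in the gas phase (above the reactant as the data set optimised it on its own) came out 17.5 kcal/mol too low. On the forming bond: the blind forecast of 2.25 Å for C6-C4 at the transition state came out 0.25 Å too long. On the ring bond: the forecast of 2.05 Å for C9-C6 came out 0.06 Å too long, which counts as a hit. On the position of the saddle point: the blind forecast that the transition state would be central holds: this is a central transition state.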